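`C=[C:6]([CH3:8])[CH:5](C)[N:7]=O`

C8-N7, C8-C6, C5-N7, C5-C6: those are the bonds to track in `C=[C:6]([CH3:8])[CH:5](C)[N:7]=O>>C=[C:6]=[CH:5]C.O=[N:7][CH3:8]`. What changes in this step is this: a carbon-nitrogen bond forms, a carbon-carbon bond breaks, a carbon-nitrogen bond breaks and a carbon-carbon single bond becomes a double bond; the class of this step holds steps that start from one molecule, taken from two public data sets and computed anew, that share one pattern of such changes with it. In the steps of one class the same bonds change and the same ones share an atom; the members have at most 10 non-hydrogen atoms.

Drawing first. The one starting molecule, `C=[C:6]([CH3:8])[CH:5](C)[N:7]=O`, is an open chain with a nitroso group. Start at the nitrogen: N7 has a double bond to oxygen and a single bond to C5. C5 carries one hydrogen and a methyl group, plus its single bond to C6. C6 is an alkene carbon: double bond to a methylene end, single bond to the methyl carbon C8, single bond to C5. Note for later me: C8 and N7 hang on neighbouring carbons, C6 and C5, and have no bond between them in the reactant.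

Now the changes. C8-C6 breaks and C8-N7 forms: the methyl group changes from carbon to nitrogen. C5-N7 breaks as well. C5-C6 rises to a double bond. At the saddle point C5, C6, C8 and N7 make up a ring of four atoms.

One molecule gives two. New in `C=[C:6]=[CH:5]C` is the double bond C5-C6, which gives C6 two double bonds: an allene centre. New in `O=[N:7][CH3:8]` is the bond C8-N7: this is nitrosomethane, with N7 now bearing the methyl group and its oxygen.

In this class one molecule passes through the saddle point; level, geometries and harmonic frequencies: B3LYP-D3(BJ)/def2-SVP, gas phase; both barriers count from the minimum at the reactant end of the path. No vibration is ever at rest; what all of them keep at absolute zero is the zero-point energy, and its change enters the barrier. For this step the calculation gives 78.2 kcal/mol in electronic energy and 74.9 kcal/mol with zero-point energy: its correction is -3.3 kcal/mol. The class is counted over 387 steps: their median correction is -2.6 kcal/mol, and four in five of them fall between -3.4 kcal/mol and -1.6 kcal/mol; the step told here lies inside that range. For a further step of the class: its electronic barrier less 2.6 kcal/mol, margin 1.0 kcal/mol: enough in at least four of five counted steps. Tried on this step: 78.2 kcal/mol with 2.6 kcal/mol taken off comes to 75.6 kcal/mol; the calculation gives 74.9 kcal/mol: 0.7 kcal/mol off, inside the margin.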